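Let us start with the bonds we have to make and break in `C[C:9](=[O:8])[SiH2:3]c1ccc(F)cc1>>C[C:9][O:8][SiH2:3]c1ccc(F)cc1`: Si3-O8 forms and Si3-C9 breaks. C9-O8 drops to a single bond. As drawn, from left to right, this step is a 1,2-shift of silicon from carbon to oxygen in an acylsilane.

Let us walk round the structures on the board. On the left, C9 carries a methyl group, the double bond to O8 and the silicon, while Si3 holds two hydrogens and a fluorophenyl ring with the fluorine para to silicon. On the right, C9 has two neighbours, the methyl carbon and O8, and O8 stands between C9 and Si3. The ring and the methyl group are drawn alike on both sides.

So what do we ask of this step? How high is the saddle point between these two structures? When we say "the barrier", which number do we mean, and does it move as we go from one kind of energy to the next? And where does the step end?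

We need a convention before we quote anything. Unless something else is named, an energy here is an electronic energy at ωB97M-V/def2-TZVP on geometries from B3LYP-D3(BJ)/def2-SVP in the gas phase, and a barrier is counted from the reactant at its lowest located minimum. On that footing the saddle point carries a 27.1 kcal/mol barrier in electronic energy above the reactant at its lowest located minimum at ωB97M-V/def2-TZVP//B3LYP-D3(BJ)/def2-SVP in the gas phase.

Now we go through the kinds of energy, one at a time, and zero-point energy comes up next. Zero-point energy is the vibrational energy that a molecule retains even in its lowest vibrational state. With that term included, the same saddle point carries a 26.4 kcal/mol barrier in electronic energy with zero-point energy above the reactant at its lowest located minimum at ωB97M-V/def2-TZVP//B3LYP-D3(BJ)/def2-SVP in the gas phase. Going from electronic energy to electronic energy with zero-point energy at B3LYP-D3(BJ)/def2-SVP in the gas phase moves the barrier, counted from the reactant at its lowest located minimum, by 0.7 kcal/mol, which counts as about the same.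

Next on the board is enthalpy. Here we write a 26.0 kcal/mol barrier in enthalpy above the reactant at its lowest located minimum at ωB97M-V/def2-TZVP//B3LYP-D3(BJ)/def2-SVP in the gas phase. Going from electronic energy to enthalpy at B3LYP-D3(BJ)/def2-SVP in the gas phase lowers the barrier, counted from the reactant at its lowest located minimum, by 1.1 kcal/mol.

Then we turn to free energy, with the vibrations treated harmonically. That column holds a 27.0 kcal/mol barrier in free energy (harmonic, 1 atm) above the reactant at its lowest located minimum at ωB97M-V/def2-TZVP//B3LYP-D3(BJ)/def2-SVP in the gas phase. Going from electronic energy to free energy (harmonic, 1 atm) at B3LYP-D3(BJ)/def2-SVP in the gas phase moves the barrier, counted from the reactant at its lowest located minimum, by 0.1 kcal/mol, which counts as about the same.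

What about the low modes? Treating them after Grimme, we write a 26.8 kcal/mol barrier in free energy (low modes after Grimme, 1 atm) above the reactant at its lowest located minimum at ωB97M-V/def2-TZVP//B3LYP-D3(BJ)/def2-SVP in the gas phase. Going from electronic energy to free energy (low modes after Grimme, 1 atm) at B3LYP-D3(BJ)/def2-SVP in the gas phase moves the barrier, counted from the reactant at its lowest located minimum, by 0.3 kcal/mol, which counts as about the same.

The standard state is the remaining entry. For the harmonic treatment we now have a 27.0 kcal/mol barrier in free energy (harmonic, 1 M) above the reactant at its lowest located minimum at ωB97M-V/def2-TZVP//B3LYP-D3(BJ)/def2-SVP in the gas phase. With the low modes after Grimme, we have a 26.8 kcal/mol barrier in free energy (low modes after Grimme, 1 M) above the reactant at its lowest located minimum at ωB97M-V/def2-TZVP//B3LYP-D3(BJ)/def2-SVP in the gas phase.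

Now for the right-hand end of the path, where Si3-O8 stands and C9 has its two neighbours. The path closes with a reaction energy of 31.6 kcal/mol in electronic energy between the minima at the two ends of the path at B3LYP-D3(BJ)/def2-SVP in the gas phase. The calculation ends on a reaction energy of 25.5 kcal/mol in electronic energy between the minima at the two ends of the path at ωB97M-V/def2-TZVP//B3LYP-D3(BJ)/def2-SVP in the gas phase.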